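Let us start with what is drawn on the board. The diazo compound `COC(=O)[C:3](C)=[N+:4]=[N-:2]` has a methyl group and a methyl ester group on C3, and C3 is joined through N4 to the terminal N2. The alkyne `C[C:6]#[C:9]Br` has a methyl group on C6 and a bromine on C9. C3-C6 forms and N2-C9 forms, and the reacting atoms make a ring of five atoms at the transition state, with the ester carbonyl group s-trans to the C3-N4 double bond. The product is `COC(=O)[C@:3]1(C)[N:4]=[N:2][C:9](Br)=[C:6]1C`, where C3 is a stereocentre with four carbon or nitrogen neighbours.

What would one say with the structures alone? The forecaster reasoned that the ester group makes C3 a poorer nucleophile, so that a fast reaction would need an electron-poor alkyne. It judged the alkyne to be neither activated nor deactivated, and it expected a stiff triple bond to cost distortion on the way up. The forecaster mistakenly thought the s-trans arrangement would give away some conjugation, though an s-trans carbonyl group is conjugated just as an s-cis one is, and it expected a barrier in the middle of the usual range for cycloadditions. For the reaction energy, the forecaster argued that a diazo group is high in energy and that alkyne cycloadditions release much, so it expected a clearly exothermic step.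

Now we need a convention: energies are given in electronic energy at ωB97M-V/def2-TZVP//B3LYP-D3(BJ)/def2-SVP in the gas phase, unless something else is named, and a barrier is counted from the separated molecules. For the saddle point we then write an 18.5 kcal/mol barrier in electronic energy above the separated molecules at ωB97M-V/def2-TZVP//B3LYP-D3(BJ)/def2-SVP in the gas phase. On the height of the climb, the blind forecast of 23.0 kcal/mol for the barrier in electronic energy above the separated molecules at ωB97M-V/def2-TZVP//B3LYP-D3(BJ)/def2-SVP in the gas phase lies 4.5 kcal/mol over the calculated value. Across the whole step the calculation finds a reaction energy in electronic energy between the separate, relaxed molecules of the two sides at ωB97M-V/def2-TZVP//B3LYP-D3(BJ)/def2-SVP in the gas phase that comes to -53.8 kcal/mol. The blind forecast of -40.0 kcal/mol for the reaction energy in electronic energy between the separate, relaxed molecules of the two sides at ωB97M-V/def2-TZVP//B3LYP-D3(BJ)/def2-SVP in the gas phase lies 13.8 kcal/mol over the calculated value.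

That same saddle point carries other numbers, and we walk through the kinds of energy. Zero-point energy is the vibrational energy that a molecule keeps even in its lowest vibrational state. With it we get a 19.4 kcal/mol barrier in electronic energy with zero-point energy above the separated molecules at ωB97M-V/def2-TZVP//B3LYP-D3(BJ)/def2-SVP in the gas phase. The thermal step onward brings an 18.9 kcal/mol barrier in enthalpy above the separated molecules at ωB97M-V/def2-TZVP//B3LYP-D3(BJ)/def2-SVP in the gas phase. Next on the board is a 31.6 kcal/mol barrier in free energy (harmonic, 1 atm) above the separated molecules at ωB97M-V/def2-TZVP//B3LYP-D3(BJ)/def2-SVP in the gas phase. Treating the low modes differently, we have a 32.1 kcal/mol barrier in free energy (low modes after Grimme, 1 atm) above the separated molecules at ωB97M-V/def2-TZVP//B3LYP-D3(BJ)/def2-SVP in the gas phase. Changing the standard state as well leaves a 30.2 kcal/mol barrier in free energy (low modes after Grimme, 1 M) above the separated molecules at ωB97M-V/def2-TZVP//B3LYP-D3(BJ)/def2-SVP in the gas phase.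

Then the level of theory: with the saddle point and the minima on both sides kept as optimised at B3LYP-D3(BJ)/def2-SVP, the barrier in electronic energy above the separated molecules in the gas phase comes to 14.6 kcal/mol at B3LYP-D3(BJ)/def2-SVP, 12.9 kcal/mol at B3LYP-D3(BJ)/6-31G(d), 20.9 kcal/mol at M06-2X/def2-TZVP and 18.5 kcal/mol at ωB97M-V/def2-TZVP. Against the level of the geometry, going from B3LYP-D3(BJ)/def2-SVP to M06-2X/def2-TZVP//B3LYP-D3(BJ)/def2-SVP, in electronic energy in the gas phase, raises the barrier, counted from the separated molecules, by 6.3 kcal/mol. Likewise, going from B3LYP-D3(BJ)/def2-SVP to B3LYP-D3(BJ)/6-31G(d)//B3LYP-D3(BJ)/def2-SVP, in electronic energy in the gas phase, lowers the barrier, counted from the separated molecules, by 1.7 kcal/mol.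

The media come at the end. For acetonitrile, going from the gas phase to a conductor-like polarizable continuum model of acetonitrile at B3LYP-D3(BJ)/def2-SVP, in electronic energy, raises the barrier, counted from the separated molecules, by 1.2 kcal/mol, while going from the gas phase to the SMD (solvation model based on density) continuum model of acetonitrile at B3LYP-D3(BJ)/def2-SVP, in electronic energy, moves the barrier, counted from the separated molecules, by 0.4 kcal/mol, which counts as about the same. For toluene, going from the gas phase to a conductor-like polarizable continuum model of toluene at B3LYP-D3(BJ)/def2-SVP, in electronic energy, moves the barrier, counted from the separated molecules, by 0.7 kcal/mol, which counts as about the same, and going from the gas phase to the SMD (solvation model based on density) continuum model of toluene at B3LYP-D3(BJ)/def2-SVP, in electronic energy, moves the barrier, counted from the separated molecules, by 0.5 kcal/mol, which counts as about the same.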